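Read from the drawing, `CC/[N:8]=[CH:5]/[O:2][C:6](=O)CC>>CC[N:8]([CH:5]=[O:2])[C:6](=O)CC` starts with a propanoyl group on O2, whose carbonyl carbon is C6. O2 is also bonded to C5, which carries one hydrogen and is doubly bonded to N8, and N8 bears an ethyl group. On the right, N8 carries the ethyl group, the propanoyl group and a formyl group made up of C5 and O2. The new bond N8-C6 forms and O2-C6 breaks, while C5-O2 rises to a double bond and C5-N8 drops to a single bond. As drawn, from left to right, this step is a Mumm rearrangement.

From the structures one would expect a cyclic arrangement of N8, C5, O2 and C6 at the transition state. The forecaster reasoned that the nitrogen would approach C6 at a poor angle. It thought the nitrogen would be moderately nucleophilic and the carbonyl at C6 only an acceptable electrophile. The forecaster reasoned that the adjacent imine and carbonyl groups should stabilise the charge on the leaving oxygen and the tetrahedral character at C6. It judged that the climb should lie below that of unassisted hydrogen shifts. The forecaster expected the change to be clearly downhill. It reasoned that a carbon-oxygen double bond should be stronger than the carbon-nitrogen double bond that it would replace. It thought the two acyl groups should compete for the one nitrogen lone pair, and that this would temper the gain.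

What follows is electronic energy at ωB97M-V/def2-TZVP on geometries from B3LYP-D3(BJ)/def2-SVP in the gas phase, with each barrier counted from the reactant at its lowest located minimum, wherever nothing else is named. The calculation places the saddle point at a 25.4 kcal/mol barrier at ωB97M-V/def2-TZVP//B3LYP-D3(BJ)/def2-SVP in the gas phase, in electronic energy, above the reactant at its lowest located minimum. The blind forecast of 29.0 kcal/mol for the barrier in electronic energy above the reactant at its lowest located minimum at ωB97M-V/def2-TZVP//B3LYP-D3(BJ)/def2-SVP in the gas phase was 3.6 kcal/mol too high.

A barrier also depends on where the count begins. The path itself starts in a minimum of its own. From that point the climb comes out as a 20.5 kcal/mol barrier at ωB97M-V/def2-TZVP//B3LYP-D3(BJ)/def2-SVP in the gas phase, in electronic energy, above the minimum at the reactant end of the path.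

Other levels can be applied to the same structures. The barrier in electronic energy above the reactant at its lowest located minimum in the gas phase, always with the saddle point and the minima on both sides as optimised at B3LYP-D3(BJ)/def2-SVP, comes to 23.4 kcal/mol at B3LYP-D3(BJ)/def2-SVP, 27.3 kcal/mol at M06-2X/6-311+G(d,p), 28.7 kcal/mol at M06-2X/6-31G(d), 25.5 kcal/mol at ωB97X-D/def2-TZVP and 25.4 kcal/mol at ωB97M-V/def2-TZVP. Each of these can be set against the level that produced the geometries. With B3LYP-D3(BJ)/def2-SVP as the reference, M06-2X/6-311+G(d,p)//B3LYP-D3(BJ)/def2-SVP gives a barrier, counted from the reactant at its lowest located minimum, that is 3.9 kcal/mol higher, in electronic energy in the gas phase. Likewise, with B3LYP-D3(BJ)/def2-SVP as the reference, M06-2X/6-31G(d)//B3LYP-D3(BJ)/def2-SVP gives a barrier, counted from the reactant at its lowest located minimum, that is 5.3 kcal/mol higher, in electronic energy in the gas phase. Finally, with B3LYP-D3(BJ)/def2-SVP as the reference, ωB97X-D/def2-TZVP//B3LYP-D3(BJ)/def2-SVP gives a barrier, counted from the reactant at its lowest located minimum, that is 2.1 kcal/mol higher, in electronic energy in the gas phase.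

Continuum media come last. Going from the gas phase to a conductor-like polarizable continuum model of acetonitrile at B3LYP-D3(BJ)/def2-SVP, in electronic energy, moves the barrier, counted from the reactant at its lowest located minimum, by 0.5 kcal/mol: the two values count as about the same. Next, going from the gas phase to the SMD (solvation model based on density) continuum model of acetonitrile at B3LYP-D3(BJ)/def2-SVP, in electronic energy, moves the barrier, counted from the reactant at its lowest located minimum, by 0.9 kcal/mol: the two values count as about the same. Turning to the other medium, going from the gas phase to a conductor-like polarizable continuum model of toluene at B3LYP-D3(BJ)/def2-SVP, in electronic energy, moves the barrier, counted from the reactant at its lowest located minimum, by 0.2 kcal/mol: the two values count as about the same. Last, going from the gas phase to the SMD (solvation model based on density) continuum model of toluene at B3LYP-D3(BJ)/def2-SVP, in electronic energy, lowers the barrier, counted from the reactant at its lowest located minimum, by 1.2 kcal/mol.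

That leaves the place where the step leads. The step shows a reaction energy of -20.8 kcal/mol at B3LYP-D3(BJ)/def2-SVP in the gas phase, in electronic energy, between the minima at the two ends of the path. The single-point calculation yields a reaction energy of -18.7 kcal/mol at ωB97M-V/def2-TZVP//B3LYP-D3(BJ)/def2-SVP in the gas phase, in electronic energy, between the minima at the two ends of the path. Another count yields a reaction energy of -15.4 kcal/mol at ωB97M-V/def2-TZVP//B3LYP-D3(BJ)/def2-SVP in the gas phase, in electronic energy, between the reactant and the product, each at its lowest located minimum. The blind forecast of -17.0 kcal/mol for the reaction energy in electronic energy between the reactant and the product, each at its lowest located minimum at ωB97M-V/def2-TZVP//B3LYP-D3(BJ)/def2-SVP in the gas phase was 1.6 kcal/mol too low, which counts as a hit.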